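For later me: the forecaster could see the structures, the bonds that change, the level, the medium and what was asked. Not one number of the calculation reached it: no energy, no length, no bond order.

The drawing to start from is `[CH:1]#[N+:6][NH-:3].C[C:8]#[C:9]Cc1ccccc1>>C[c:8]1[cH:1][n:6][nH:3][c:9]1Cc1ccccc1`.

The step drawn here, read from left to right, is a 1,3-dipolar cycloaddition of a nitrile imine to an alkyne.

Partner A is `[CH:1]#[N+:6][NH-:3]`, which bears C1, N3 and N6, and partner B is `C[C:8]#[C:9]Cc1ccccc1`, which bears C8 and C9.

Reading the drawing, C1 is the carbon end of partner A and carries one hydrogen. N3 is the nitrogen end, with the formal negative charge and one hydrogen, and N6 is the middle atom, with the formal positive charge. In partner B, C8 carries the methyl group and C9 carries the benzyl group. Two bonds form, C1-C8 and N3-C9. The ring of the product holds five atoms: C1, N6, N3, C9 and C8. In that ring as drawn, C1-N6 and C8-C9 read as double bonds, where both are triple in the partners.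

The forecaster reasoned that the closing ring would bring strong stabilisation at once, and it thought that turning pi bonds into two sigma bonds would make the step strongly exothermic. From that it concluded that the transition state would come early, with the forming bonds still long. The forecaster judged the methyl and benzyl groups to be simple alkyl groups that would give only weak bias. It thought C1 the more nucleophilic end of the dipole, so it expected C1-C8 to be somewhat shorter than N3-C9 at the saddle point. Partner A was thought to be a highly reactive dipole, and the forecaster reasoned that neither alkyl group would deactivate the alkyne. The barrier it pictured would be counted from the prereactive complex and would include the cost of organising the two partners.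

Now the calculation, lengths to start with. The optimised saddle point has C1-C8 measuring 2.30 Å at the transition state.

The forecast of 2.20 Å for C1-C8 turned out 0.10 Å too short, which counts as a hit.

At the nitrogen end of the new ring, the calculation has N3-C9 measuring 2.43 Å.

The forecast of 2.38 Å for N3-C9 turned out 0.05 Å too short, which counts as a hit.

For scale, the ring closes with C1-C8 measuring 1.42 Å at the product end of the path and N3-C9 measuring 1.36 Å.

Next, bond orders: bond orders are Wiberg bond orders in the IAO basis and charges are IAO charges, at B3LYP-D3(BJ)/def2-SVP. The forming bonds carry a bond order of 0.24 for C1-C8 at the transition state and a bond order of 0.19 for N3-C9. Among the bonds already present in the partners, the calculation has a bond order of 1.50 for N6-N3, a bond order of 2.12 for C1-N6 and a bond order of 2.55 for C8-C9.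

How far along is that? C1-C8 has covered 18% of the way to its product bond order, and N3-C9 has covered 15% of the way to its product bond order. On average the two forming bonds stand at 17% of their change in bond order.

The blind forecast that the transition state would be early holds: the saddle point is early.

On to the energies. Unless the sentence names something else, read every energy as free energy (harmonic, 1 atm) at ωB97X-D/def2-TZVP on geometries from B3LYP-D3(BJ)/def2-SVP in the gas phase and every barrier as measured from the complex of the two partners. The path runs in one stage, and it ends with a -93.5 kcal/mol reaction energy in free energy (harmonic, 1 atm) between the minima at the two ends of the path at ωB97X-D/def2-TZVP//B3LYP-D3(BJ)/def2-SVP in the gas phase. Across the two partners, the gap from the HOMO of partner B to the LUMO of partner A at B3LYP-D3(BJ)/def2-SVP, 5.9 eV, is smaller than the gap from the HOMO of partner A to the LUMO of partner B at B3LYP-D3(BJ)/def2-SVP, 6.2 eV.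

How high is the saddle point above the complex? With the saddle point and the minima on both sides kept as optimised at B3LYP-D3(BJ)/def2-SVP, the barrier in free energy (harmonic, 1 atm) above the complex of the two partners in the gas phase comes to 18.0 kcal/mol at B3LYP-D3(BJ)/def2-SVP, 16.9 kcal/mol at B3LYP-D3(BJ)/6-31G(d), 18.9 kcal/mol at B3LYP-D3(BJ)/def2-TZVP, 20.1 kcal/mol at M06-2X/6-311+G(d,p) and 21.5 kcal/mol at ωB97X-D/def2-TZVP.

The blind forecast of 18.0 kcal/mol for the barrier in free energy (harmonic, 1 atm) above the complex of the two partners at ωB97X-D/def2-TZVP//B3LYP-D3(BJ)/def2-SVP in the gas phase turned out 3.5 kcal/mol too low.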